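`C[C@@:4]12[C@H]([N+](=O)[O-])[C@@H](C(F)(F)F)[C@@H:1]([CH:2]=[N:9]1)[N:5]=[N:7]2>>C[C:4]1=[N:9][CH:2]=[CH:1][C@H](C(F)(F)F)[C@H]1[N+](=O)[O-].[N:5]#[N:7]`

`CC[C@H]1[C@H]([N+](=O)[O-])[C@@:4]2(C)[N:9]=[CH:2][C@@H:1]1[N:5]=[N:7]2>>CC[C@H]1[C@H]([N+](=O)[O-])[C:4](C)=[N:9][CH:2]=[CH:1]1.[N:5]#[N:7]`

The pair shown is made of two reactions of a single class: each time, from left to right as drawn, a retro-Diels-Alder loss of dinitrogen from the bridged adduct of an azine and an alkene or allene.

The single change between the two structures: one ring carbon carries a trifluoromethyl group in the trifluoromethyl member and an ethyl group in the ethyl member. The rest of these notes goes for both members. Left-hand side: one bridged bicycle, with C4, which also bears a methyl group, and C1 as its bridgeheads. Three bridges of two atoms each join them: N7 and N5, doubly bonded to each other; N9 and C2, doubly bonded as well; and two saturated carbons, one bearing a nitro group and bonded to C4, the other bearing the varied group and bonded to C1. Right-hand side: two molecules, a six-membered ring and dinitrogen. Gone on the right are C4-N7 and N5-C1: both break. C4-N9 rises to a double bond, C1-C2 rises to a double bond, and C2-N9 drops to a single bond. N7-N5 is a triple bond on the right, in the dinitrogen. The varied group stands on none of the atoms whose bonds change. On each side the carbon bearing it is bonded to C1, and the nitro carbon lies between that carbon and C4.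

Lower means more negative or less positive, and a lower member is named only where the two differ by more than 1.0 kcal/mol; for both members the reaction energy is taken between the separate, relaxed molecules of the two sides, right-hand side less left-hand side; reactants and products keep the structures optimised at B3LYP-D3(BJ)/def2-SVP, where their harmonic frequencies are computed as well; the level B3LYP-D3(BJ)/def2-SVP and the gas phase are common to the four reaction energies; in the free energies the temperature is 298.15 K and each molecule is an ideal gas at 1 atm; where one molecule becomes two, vibration is traded for the free motion of a further molecule, and the entropy so gained puts the reaction energy in free energy below the electronic one.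

In electronic energy the trifluoromethyl member shows a reaction energy of -34.1 kcal/mol, the ethyl member one of -32.4 kcal/mol; the trifluoromethyl member's reaction energy is the lower of the two, by 1.7 kcal/mol.

In free energy the reaction energy of the trifluoromethyl member is -49.4 kcal/mol and that of the ethyl member -48.0 kcal/mol; the trifluoromethyl member's reaction energy is the lower of the two, by 1.4 kcal/mol.

Subtracting the trifluoromethyl member's reaction energy from the ethyl member's gives the energy of a formal exchange: the ethyl member's reaction forwards, the trifluoromethyl member's backwards.

The shifts from electronic energy to free energy are -15.3 kcal/mol (the trifluoromethyl member) and -15.6 kcal/mol (the ethyl member); the difference was +1.7 kcal/mol and becomes +1.4 kcal/mol: a change of 0.3 kcal/mol.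

For this class the count runs over 416 pairs, which draw on 385 reactions: signs aside, the median is 15.3 kcal/mol for a reaction energy's shift and 0.2 kcal/mol for a difference's change, and 0.4 kcal/mol bounds the change in eight pairs out of ten; of 191 pairs with a lower member in electronic energy, that member is still the lower in free energy in 174, the other one in none, and the call is too close in 17; the pairs counted for the class include this pair.

Given a further pair from this class, take the difference in free energy to be its value in electronic energy: within 0.4 kcal/mol of that value eight times out of ten; the lower member stays the lower in 174 of 191 pairs that can be ranked; for a single reaction energy the median shift is 15.3 kcal/mol: at least twice a difference's 0.2 kcal/mol; the accuracy of the harmonic treatment is not what these counts test.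

This pair's own difference changes by 0.3 kcal/mol between the two settings, within the rule's 0.4 kcal/mol; the ranking is the same both times: the trifluoromethyl member lies lower in electronic energy and in free energy.

How often such an estimate holds was counted on some computed cases of the class; for further cases it may hold less often.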